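`O=[C:2]1[CH2:3][C@H:7]2O[C@@H:6]12`

Look at the four atoms C2, C3, C7 and C6: at the saddle point these reacting atoms form a ring of four, and every bond that changes lies between them. Here is the whole step with its labels: `O=[C:2]1[CH2:3][C@H:7]2O[C@@H:6]12>>O=[C:2]=[CH:6]O[CH:7]=[CH2:3]`. The reactant `O=[C:2]1[CH2:3][C@H:7]2O[C@@H:6]12` is a bicycle. C2 carries the carbonyl oxygen and is bonded to the methylene carbon C3 and to C6. C3 is bonded to C7. C7 and C6 are bonded to each other and are bridged by the ether oxygen as well.

What has to happen to reach `[CH2:3]=[CH:7]O[CH:6]=[C:2]=O`? C2-C3 breaks. C7-C6 breaks. C2-C6 rises to a double bond, and you can read the outcome at C2, which now holds a double bond to oxygen on one side and a double bond to C6 on the other. C3-C7 rises to a double bond too, which leaves a vinyl group. The ether oxygen keeps both of its carbon neighbours, C6 and C7, so the two pieces of the opened carbon ring stay tied in one open chain.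

That is all the drawings tell you. How high is the saddle point above the reactant? And how does that number depend on the level named beside it? Before any energy you need the convention: barriers are counted from the minimum at the reactant end of the path; unless something else is named they are given in electronic energy, in the gas phase, at B3LYP-D3(BJ)/def2-SVP.

Start with the level that supplied the structures, where the step has a barrier of 29.2 kcal/mol in electronic energy above the minimum at the reactant end of the path at B3LYP-D3(BJ)/def2-SVP in the gas phase. The two ends of the path are separated by a reaction energy of -0.9 kcal/mol in electronic energy between the minima at the two ends of the path at B3LYP-D3(BJ)/def2-SVP in the gas phase.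

Now keep the name of that level and take away only the dispersion term. What do you get? The result is a barrier of 29.4 kcal/mol in electronic energy above the minimum at the reactant end of the path at B3LYP/def2-SVP//B3LYP-D3(BJ)/def2-SVP in the gas phase. For the difference, set against B3LYP-D3(BJ)/def2-SVP, B3LYP/def2-SVP//B3LYP-D3(BJ)/def2-SVP moves the barrier, counted from the minimum at the reactant end of the path, by 0.2 kcal/mol, which counts as about the same, both in electronic energy in the gas phase. Between the end points this level gives a reaction energy of -0.7 kcal/mol in electronic energy between the minima at the two ends of the path at B3LYP/def2-SVP//B3LYP-D3(BJ)/def2-SVP in the gas phase.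

Next come the two levels with the triple-zeta basis set. For the first of them the calculation finds a barrier of 33.9 kcal/mol in electronic energy above the minimum at the reactant end of the path at M06-2X/def2-TZVP//B3LYP-D3(BJ)/def2-SVP in the gas phase. As a shift, set against B3LYP-D3(BJ)/def2-SVP, M06-2X/def2-TZVP//B3LYP-D3(BJ)/def2-SVP raises the barrier, counted from the minimum at the reactant end of the path, by 4.7 kcal/mol, both in electronic energy in the gas phase. What about the two ends? Here they are separated by a reaction energy of 3.8 kcal/mol in electronic energy between the minima at the two ends of the path at M06-2X/def2-TZVP//B3LYP-D3(BJ)/def2-SVP in the gas phase.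

The remaining level assigns the step a barrier of 34.4 kcal/mol in electronic energy above the minimum at the reactant end of the path at ωB97M-V/def2-TZVP//B3LYP-D3(BJ)/def2-SVP in the gas phase. Its end points differ by a reaction energy of 5.3 kcal/mol in electronic energy between the minima at the two ends of the path at ωB97M-V/def2-TZVP//B3LYP-D3(BJ)/def2-SVP in the gas phase. And the shift for your notes: set against B3LYP-D3(BJ)/def2-SVP, ωB97M-V/def2-TZVP//B3LYP-D3(BJ)/def2-SVP raises the barrier, counted from the minimum at the reactant end of the path, by 5.2 kcal/mol, both in electronic energy in the gas phase.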